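First look at the structures: `O=c1c(O)c2CC[C@@H](Cc2c(cc1O)C)[C@H](C)[N:8](Cc1ccccc1)CCC[CH2:7][Br:1]>>c12c(C[C@@H]([C@@H]([N+:8]3(Cc4ccccc4)CCC[CH2:7]3)C)CC2)c(C)cc(c(c1O)=O)O.[Br-:1]`. The forecaster reasoned that a neutral molecule would give a cation and a bromide anion here, and that charge would have to separate across the step. It judged that separation the main cost, since nothing around the molecule would ease the growing charge. Only the pull inside the forming ion pair and the polarisability of the large molecule could help, in the forecaster's view. Several things should offset that cost in part. Bromide was expected to be a good leaving group with a weak bond to carbon, and C7 should be an open primary carbon. The forecaster thought the tether would remove most of the cost of bringing the two reacting atoms together, and it judged the five-membered closure a favourable ring size. The alkyl groups on N8 should make it a good donor and should help carry positive charge. The forecaster concluded on one figure for the barrier from these opposing pulls. The forecaster reasoned that the cost of separating charge would also make the transition state late. C7-Br1 should be stretched well out there, and N8-C7 should be fairly short.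

Now the drawing itself. In the reactant, N8 bears a benzyl group, a branched alkyl group and a chain of four carbons with C7 and Br1 at its far tip. In the product, N8 carries a positive charge and sits in a five-membered ring, and Br1 has left as bromide. The bond N8-C7 forms and the bond C7-Br1 breaks. The step is a displacement of bromide by an amine of the same chain, which closes a ring.

Behind energies and structures stands OrbMol v2, a neural network potential. For the energies here, the zero is the reactant-side minimum, in gas-phase electronic energy, if nothing else is said. The balance of the step is a reaction energy of 2.1 kcal/mol between the minima at either end, the products lying together as an ion pair. The climb comes out as a barrier of 27.9 kcal/mol, and the blind forecast of 26.0 kcal/mol for the barrier ended up 1.9 kcal/mol too low. The barrier belongs to a single starting conformer.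

Next, the two bonds at the saddle point. For these, the Wiberg bond orders were computed with GFN2-xTB. The bond that breaks shows a C7-Br1 bond order of 0.54 at the saddle. The optimised structures have C7-Br1 measuring 1.95 Å at the reactant end of the path and C7-Br1 measuring 2.50 Å in the transition state. On this distance, the guess of 2.60 Å for C7-Br1 lay 0.10 Å too long.

The new bond shows an N8-C7 bond order of 0.34. The optimised structures give N8-C7 of length 1.53 Å at the path's end and N8-C7 measuring 2.04 Å in the transition structure. The guess of 2.08 Å for N8-C7 lay 0.04 Å too long. The potential aims to copy ωB97M-V with def2-TZVPD. The reaction energy is uphill only because nothing solvates the ions in the gas phase: in a polar solvent such a ring closure runs downhill, to the ammonium salt.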